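The forecaster reasoned from the drawing alone. That drawing is the following reaction: `CC(C)[C@@H]1[C@@H](C)[C@:6]2(C)[N:1]=[N:9][C@H:5]1[N:7]=[N:2]2>>CC(C)[C@@H]1[C@@H](C)[C:6](C)=[N:1][N:9]=[CH:5]1.[N:7]#[N:2]`. As drawn, from left to right, this step is a retro-Diels-Alder loss of dinitrogen from the bicyclic adduct of an azine and an alkene. The reactant `CC(C)[C@H]1[C@H:5]2[N:9]=[N:1][C@:6](C)([N:2]=[N:7]2)[C@@H]1C` is a bicycle in which two bridges of two nitrogen atoms each span the carbons C5 and C6. N2 and N7 make up one bridge, and N1 and N9 make up the other. C6 carries a methyl group and C5 carries a hydrogen. The ring carbon next to C5 bears the isopropyl group, and the ring carbon next to C6 bears a methyl group. C6-N2 and N7-C5 break, which frees N2 and N7 as dinitrogen. C6-N1 and C5-N9 each rise to a double bond, N2-N7 rises to a triple bond, N9-N1 drops to a single bond, and a six-membered ring stays behind in the product.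

From this the forecaster reasoned that the step should be strongly driven. Dinitrogen would leave as an extraordinarily stable fragment, and the ring left behind would gain a conjugated chain of carbon and nitrogen atoms. The forecaster concluded that so much driving force should place the transition state early along the coordinate. The breaking bonds would then be stretched only in moderate measure beyond ordinary single bonds, and the barrier should be low for a step of this kind. The forecaster argued that a fully substituted C6 should better support partial positive character and developing planarity than C5 with its hydrogen. It expected C6-N2 to be the longer of the two breaking bonds at the transition state, with N7-C5 a little shorter.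

The discussion now turns to the calculation. The level is ωB97M-V/def2-TZVP//B3LYP-D3(BJ)/def2-SVP in the gas phase and the energies are given in electronic energy, unless something else is named; a barrier is counted from the minimum at the reactant end of the path. For the step from end to end, the computed value is a -37.3 kcal/mol reaction energy in electronic energy between the minima at the two ends of the path at ωB97M-V/def2-TZVP//B3LYP-D3(BJ)/def2-SVP in the gas phase. The height of the path is the next question. The calculation gives a barrier in electronic energy above the minimum at the reactant end of the path at ωB97M-V/def2-TZVP//B3LYP-D3(BJ)/def2-SVP in the gas phase that comes to 12.0 kcal/mol. The blind forecast of 21.0 kcal/mol for the barrier in electronic energy above the minimum at the reactant end of the path at ωB97M-V/def2-TZVP//B3LYP-D3(BJ)/def2-SVP in the gas phase was 9.0 kcal/mol too high.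

The geometry of the breaking bonds comes next. At the methyl-bearing carbon, the optimised structures show a C6-N2 distance of 1.49 Å at the reactant end of the path and a C6-N2 distance of 1.84 Å at the transition state. The forecast of 2.15 Å for C6-N2 was 0.31 Å too long. At the hydrogen-bearing carbon, the computed structures have an N7-C5 distance of 1.48 Å at the reactant end of the path and an N7-C5 distance of 1.79 Å at the transition state. The forecast of 2.05 Å for N7-C5 was 0.26 Å too long. N7-C5 at the transition state, 1.79 Å, is shorter than C6-N2, 1.84 Å.

By bond order is meant the Wiberg bond order in the IAO basis, by charge the IAO charge, at B3LYP-D3(BJ)/def2-SVP. The question now is how far the bonds have come on the way to the saddle point. The breaking pair shows C6-N2 with a bond order of 0.54 at the transition state and N7-C5 with a bond order of 0.58. Among the carbon-nitrogen bonds that stay, the same structure has C6-N1 with a bond order of 1.26 and C5-N9 with a bond order of 1.27. The two nitrogen pairs show N2-N7 with a bond order of 2.34 and N9-N1 with a bond order of 1.54. Counted between the two ends of the path, C6-N2 has made 44% of its change in bond order, and N7-C5 has made 40% of its change in bond order. On average the two breaking bonds stand at 42% of their change in bond order. C6-N2 and N7-C5 are about equally far along at the transition state. The path has a single stage. As to the position of the saddle point along the path, the blind forecast that the transition state would be early does not hold: this is a central transition state.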